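In `c1cc([C:2]#[C:1][CH2:8][O:4][CH:9]=[CH2:5])co1>>c1cc([C:2]([CH2:5][CH:9]=[O:4])=[C:1]=[CH2:8])co1`, the bond C5-C2 has to be made and the bond O4-C8 has to be broken. The step drawn here, read from left to right, is a propargyl Claisen-type [3,3]-sigmatropic rearrangement to an allene.

What is the reactant? It is an open chain attached to a furan ring. The ring has five atoms, four carbons and one oxygen, and the chain stands on a ring carbon that has no bond to the ring oxygen. That ring carbon carries C2. C2 is joined by a triple bond to C1, C1 to the methylene carbon C8, and C8 to the ether oxygen O4. O4 is joined to C9, and C9 by a double bond to the terminal methylene carbon C5.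

What sits at the reacting atoms? C2 bears the furan ring, and C1 bears no hydrogen. C8 and C5 each bear two hydrogens, and C9 bears one. The furan ring is the one substituent on the chain.

Which atoms take part at the saddle point? There C2, C1, C8, O4, C9 and C5 form a ring of six atoms.

Which other bonds change? C9-O4 rises to a double bond and C8-C1 rises to a double bond. C5-C9 drops to a single bond. C1-C2, a triple bond in the reactant, is a double bond in the product.

What is new in the product, `[CH2:8]=[C:1]=[C:2]([CH2:5][CH:9]=[O:4])c1ccoc1`? It holds an allene with a terminal methylene group and an aldehyde group. C2 now bears the furan ring and the methylene carbon C5, which links it to the aldehyde carbon C9.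

Barriers from the reactant at its lowest located minimum, in electronic energy, in the gas phase, on geometries optimised at B3LYP-D3(BJ)/def2-SVP. At B3LYP/def2-SVP this step's barrier is 33.1 kcal/mol, at B3LYP-D3(BJ)/def2-SVP 29.4 kcal/mol: a move by -3.7 kcal/mol. Among the 112 steps of its class computed alike the median move is -2.3 kcal/mol; between -3.9 kcal/mol and -1.1 kcal/mol lie eight of ten: this step lies inside that span. Add the class's median to a barrier at B3LYP/def2-SVP: in eight of ten or more of these steps the sum lay within 1.6 kcal/mol of the barrier at B3LYP-D3(BJ)/def2-SVP; on a next step of the class allow for as much. For this step the sum is 30.8 kcal/mol and the barrier at B3LYP-D3(BJ)/def2-SVP 29.4 kcal/mol: 1.4 kcal/mol apart, within the allowance; without the median added the miss is 3.7 kcal/mol; this step is one of the 112 steps counted.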